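Which bonds are new and which are gone in the step `C1C[C:6](=[O+:7][O-:8])C1.C1COC(C[OH:1])O1>>C1C[C:6]([O:7][OH:8])([O:1]CC2OCCO2)C1`, and what sits at its reacting atoms?

The step drawn here, read from left to right, is an addition of the O-H bond of a single water or alcohol molecule across a carbonyl oxide, computed in the gas phase.

C6 of the carbonyl oxide `[O-:8][O+:7]=[C:6]1CCC1` carries two methylene groups and a double bond to O7. O7 bears a formal positive charge and a single bond to O8, and O8 bears a formal negative charge. A third methylene group joins the other two, and this closes a four-membered ring of carbon atoms. The alcohol `[OH:1]CC1OCCO1` has O1 bonded to H1 and to a methylene group. That methylene group is bonded to a carbon atom that carries one hydrogen and stands between the two oxygen atoms of a five-membered dioxolane ring.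

The product is the single molecule `[OH:8][O:7][C:6]1([O:1]CC2OCCO2)CCC1`. The C6-O1 bond forms, the O8-H1 bond forms, and the O1-H1 bond breaks: H1 passes from O1 to O8. The C6-O7 bond drops to a single bond. In the product, O7 and O8 carry no formal charge, and O7, O8 and H1 make up a hydroperoxide group on C6. O1 now links C6 to the methylene group as an ether oxygen, and C6 has four single bonds, to O1, O7 and two ring carbon atoms.

The comparison is of electronic energies in the gas phase; reaction energies are differences between the separate, relaxed molecules of the two sides; one set of geometries, optimised at B3LYP-D3(BJ)/def2-SVP, serves both levels.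

For this step the calculation gives a reaction energy of -49.1 kcal/mol at B3LYP/def2-SVP and of -55.5 kcal/mol at B3LYP-D3(BJ)/def2-SVP; the shift is -6.4 kcal/mol.

Over 124 counted steps of this class, the shift has a median of -4.9 kcal/mol, eight of ten from -6.9 kcal/mol to -2.9 kcal/mol; among those counted, this step lies inside that span.

For a further step in this class, the class's rule gives that step's reaction energy at B3LYP-D3(BJ)/def2-SVP as the one at B3LYP/def2-SVP less 4.9 kcal/mol; 2.0 kcal/mol is the margin, as far as that span reaches from the median; that margin is on the change of level alone.

This step by the rule: -49.1 kcal/mol less 4.9 kcal/mol comes to -54.0 kcal/mol, against -55.5 kcal/mol at B3LYP-D3(BJ)/def2-SVP; the difference, 1.5 kcal/mol, is inside the margin; without the median shift the two values lie 6.4 kcal/mol apart.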